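We start at the reactant end of the path, with the two molecules standing on the board just as drawn and the whole step written out in one line: `C=C[C:5]#[N+:4][O-:7].C1CC1[C:6]#[CH:8]>>C=C[c:5]1[n:4][o:7][cH:8][c:6]1C1CC1`. As drawn, from left to right, this step is a 1,3-dipolar cycloaddition of a nitrile oxide to an alkyne.

Let us read the partners atom by atom. On the left is `C=C[C:5]#[N+:4][O-:7]`: a vinyl group sits on C5, C5 is joined to N4 by a triple bond, and N4 is joined to O7 by a single bond. N4 carries the formal positive charge and O7 the formal negative charge. So C5, N4 and O7 form one connected chain, and its two ends are C5 and O7. On the right is `C1CC1[C:6]#[CH:8]`: a cyclopropyl group sits on C6, C6 is joined to C8 by a triple bond, and C8 carries a hydrogen. The two ends of this unit are C6 and C8.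

Now we write the product underneath, `C=C[c:5]1[n:4][o:7][cH:8][c:6]1C1CC1`. Two bonds form: C5-C6 and O7-C8. They join the ends of the chain to the ends of the alkyne, so a ring closes through C5, N4, O7, C8 and C6. The vinyl group stays on C5, the cyclopropyl group stays on C6, and C8 keeps its hydrogen. The product as drawn carries no formal charge on N4 or O7. C5-N4 and C6-C8, triple bonds on the left of the arrow, are ring bonds on the right, and N4-O7 is a ring bond there as well.

We need our conventions before we put numbers on any of this. Here the level is B3LYP-D3(BJ)/def2-SVP in the gas phase, energies are told in electronic energy and a barrier is measured from the complex of the two partners, save where something else is named. Bond orders are Wiberg bond orders in the IAO basis.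

We put a finger on C5-C6 and on O7-C8, the two bonds that have to form. 3% into the stretch of the path in which the bonds change, the electronic energy at B3LYP-D3(BJ)/def2-SVP in the gas phase stands at 13.5 kcal/mol above the complex of the two partners; C5-C6 is 2.51 Å long (bond order 0.08), O7-C8 is 2.50 Å long (0.07).

Where does the transition state lie? The transition state lies at 25% of the stretch of the path in which the bonds change. How high does it stand? The calculation gives a barrier that comes to 18.1 kcal/mol in electronic energy above the complex of the two partners at B3LYP-D3(BJ)/def2-SVP in the gas phase. Beside that number stands a barrier that comes to 21.0 kcal/mol in electronic energy above the complex of the two partners at ωB97M-V/def2-TZVP//B3LYP-D3(BJ)/def2-SVP in the gas phase. How far have C5-C6 and O7-C8 come at that saddle point? At the transition state the two forming bonds stand, on average, at 20% of their change in bond order; under 40% counts as early and over 60% as late, so it is early; the per cent of the stretch measures something else, the place on the way. Along the path the bonds change in one stage.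

We stay with C5-C6 and O7-C8 and move on along the path. 73% into the stretch of the path in which the bonds change, the electronic energy at B3LYP-D3(BJ)/def2-SVP in the gas phase stands at 24.2 kcal/mol below the complex of the two partners; C5-C6 is 1.65 Å long (bond order 0.96), O7-C8 is 1.81 Å long (0.80). At 73% of that stretch the path is not yet at its end: the energy there lies 48.4 kcal/mol above the minimum at the product end of the path. The step as a whole has a -72.6 kcal/mol reaction energy in electronic energy between the minima at the two ends of the path at B3LYP-D3(BJ)/def2-SVP in the gas phase.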